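Here is the problem as we set it on the board. We have the rearrangement `C[C:3]12C(C[C:6]1=O)C[CH:7]=[CH:4]2>>C[C:3]1=[CH:4][CH:7]2CC1C[C:6]2=O`, one molecule on each side. How high is the barrier, and where between reactant and product does the transition state stand? The convention for the answer: unless something else is named, an energy here is an electronic energy at B3LYP-D3/TZVP in the gas phase, and a barrier is counted from the reactant as the data set optimised it on its own. The energies are the RGD1 data set's own, at B3LYP-D3/TZVP; the set assigned the saddle point to this reaction with a trained classifier and reports no path followed from it at a DFT level; bond orders and charges are ours, at B3LYP-D3(BJ)/def2-SVP on the data set's geometries.

We read the structures. In the reactant, C3 carries a methyl group and is bonded both to the carbonyl carbon C6 and to the alkene carbon C4, and C4 is doubly bonded to C7. C3 and C6 are two members of a four-membered ring that shares an edge with a five-membered ring. In the product, C6 is bonded to C7, and the double bond stands between C3 and C4. Four bonds are at issue: C7-C6 forms, C6-C3 breaks, C3-C4 rises to a double bond, and C7-C4 drops to a single bond. The reacting atoms C3, C4, C7 and C6 make a ring of four atoms at the saddle point. We are looking at an acyl carbon that exchanges one terminus of a three-carbon unit for the other.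

What should such a saddle point look like? The forecaster reasoned that stretching the old bond would put radical character on the carbonyl carbon and on the methyl-bearing carbon. It thought that the neighbouring oxygen would steady the one centre, and that the alkene and the methyl group would steady the other. The forecaster concluded that the old bond should be stretched beyond an ordinary single bond while the new one should still be long.

We turn to the geometry. For the new bond, the blind forecast of 2.35 Å for C7-C6 at the transition state came out 0.08 Å too long, which counts as a hit. For the old one, the forecast of 2.25 Å for C6-C3 came out 0.20 Å too long.

How far has each bond changed? We need a definition here: charges are IAO charges and bond orders are Wiberg bond orders in the IAO basis, at B3LYP-D3(BJ)/def2-SVP on the data set's geometries. The calculation gives a C7-C6 bond order of 0.29 at the transition state and a C6-C3 bond order of 0.36. In shares of the change, C7-C6 has made 30% of its change in bond order, and C6-C3 has made 63% of its change in bond order. The three-carbon unit shows a C3-C4 bond order of 1.25 and a C7-C4 bond order of 1.32. On the average over the forming and breaking pair, the two forming and breaking bonds have made 46% of their change in bond order on average, and the transition state is central.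

Now the height. The forecaster argued that the barrier should reflect a carbon-carbon single bond that is essentially broken. It expected the opening of the four-membered ring and the steadied radical centres to bring the figure below that of outright homolysis. The calculation gives a barrier of 49.2 kcal/mol in electronic energy at B3LYP-D3/TZVP in the gas phase (above the reactant as the data set optimised it on its own). Set against that, the blind forecast of 37.0 kcal/mol for the barrier in electronic energy at B3LYP-D3/TZVP in the gas phase (above the reactant as the data set optimised it on its own) came out 12.2 kcal/mol too low.

What of the two sides against each other? The calculation gives a reaction energy of -6.3 kcal/mol in electronic energy at B3LYP-D3/TZVP in the gas phase (between the molecules of the two sides, each as the data set optimised it on its own). For the way back it gives a reverse barrier of 55.5 kcal/mol in electronic energy at B3LYP-D3/TZVP in the gas phase (above the product as the data set optimised it on its own).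

In short: a barrier of 49.2 kcal/mol in electronic energy at B3LYP-D3/TZVP in the gas phase (above the reactant as the data set optimised it on its own); a central transition state.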